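Let us begin with what is on the board: `[CH2:9]=[NH+:7][CH2-:5].CCC/[CH:4]=[CH:1]/C>>CCC[C@@H:4]1[CH2:5][NH:7][CH2:9][C@H:1]1C`. C1 carries a methyl group and C4 carries a propyl group, and both of these carbons are reacting atoms. The partner `[CH2:9]=[NH+:7][CH2-:5]` is a chain of three heavy atoms with N7 in the middle and two unsubstituted methylene ends, C5 and C9. C9-C1 and C5-C4 form, and C1-C4 and N7-C9 each drop to a single bond. The product is a ring of five atoms that holds the nitrogen.

Now we make one change and touch nothing else. The propyl group gives way to a cyanomethyl group, and the alkene becomes `C/[CH:1]=[CH:4]/CC#N`. The group that varies stands directly on C4, an atom that forms a new bond. Its first carbon is a methylene in both members, and in the new member the cyano group hangs from that methylene.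

What should that do? The forecaster reasoned that a propyl group would be a weak donor and would make the alkene a marginally poorer partner. It expected the cyano group to withdraw electron density through the methylene spacer. That pull should lower the alkene's accepting orbital a little. The forecaster also pictured a polar contact in the endo arrangement between the cyano nitrogen and the positively charged amine centre. It judged that contact to be worth a real amount of stabilization. The forecaster concluded that the cyanomethyl member would have the lower barrier by a margin beyond any purely inductive effect.

Now the energies. The setting, unless another is named: electronic energy, ωB97M-V/def2-TZVP//B3LYP-D3(BJ)/def2-SVP, the gas phase, with a barrier measured from the separated molecules. The members are compared by their endo transition states, and the exo ones are left out. For the two barriers, the blind forecast that the cyanomethyl member would have the lower barrier holds: the barrier in electronic energy above the separated molecules at ωB97M-V/def2-TZVP//B3LYP-D3(BJ)/def2-SVP in the gas phase for the cyanomethyl member, -0.4 kcal/mol, is lower than that for the propyl member, 2.5 kcal/mol. On the size of the gap, the blind forecast of 3.0 kcal/mol for the gap by which the cyanomethyl member would lie below the other, both barriers taken in electronic energy above the separated molecules at ωB97M-V/def2-TZVP//B3LYP-D3(BJ)/def2-SVP in the gas phase, came out 0.1 kcal/mol too large, which counts as a hit. In the calculation, the barrier in electronic energy above the separated molecules at ωB97M-V/def2-TZVP//B3LYP-D3(BJ)/def2-SVP in the gas phase of the propyl member lies 2.9 kcal/mol above that of the cyanomethyl member.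

We walk now to the saddle point of each member and take the bonds one at a time. The group that varies stands on C4, and the bond to ask about is C5-C4. The calculation has C5-C4 at 2.51 Å at the transition state of the propyl member and C5-C4 at 2.54 Å at the transition state of the cyanomethyl member. The bond on the methyl side is C9-C1. The bond orders are of Wiberg's kind, in the IAO basis, at B3LYP-D3(BJ)/def2-SVP. The two members are about the same in the C9-C1 distance, the mean share of their change in bond order that the two forming bonds have made and the synchronicity, all at the transition state.

Inside each member we can set the two forming bonds beside each other. C9-C1 at the transition state of the propyl member, 2.45 Å, is shorter than C5-C4, 2.51 Å, and C5-C4 at the transition state of the cyanomethyl member, 2.54 Å, is longer than C9-C1, 2.44 Å. C9-C1 and C5-C4 are about equally far along at the transition state of the propyl member, and at the transition state of the cyanomethyl member, C9-C1 and C5-C4 are about equally far along. On the position along the path, the transition state is early in both members.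

Where does the step end? We draw the ring `CCC[C@@H]1CNC[C@H]1C` for the propyl member and `C[C@@H]1CNC[C@H]1CC#N` for the cyanomethyl member. The reaction energy in electronic energy between the separate, relaxed molecules of the two sides at ωB97M-V/def2-TZVP//B3LYP-D3(BJ)/def2-SVP in the gas phase for the propyl member, -71.5 kcal/mol, is higher than that for the cyanomethyl member, -73.4 kcal/mol. Last, we put the barriers side by side once again: the barrier in electronic energy above the separated molecules at B3LYP-D3(BJ)/def2-SVP in the gas phase for the cyanomethyl member, -3.0 kcal/mol, is lower than that for the propyl member, 0.3 kcal/mol.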